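Read the step as drawn, `COC(=O)[CH:4]=[N+:1]=[N-:8].COC(=O)C[C:3]#[CH:2]>>COC(=O)C[C:3]1=[CH:2][C@H:4](C(=O)OC)[N:1]=[N:8]1`, and the bonds to be made are C4-C2 and N8-C3. No bond is drawn as broken outright. C4-N1 drops to a single bond. C2-C3 is drawn triple on the left and double on the right. In the product C3, C2, C4, N1 and N8 make up a ring of five atoms. The step drawn here, read from left to right, is a 1,3-dipolar cycloaddition of a diazo compound to an alkyne. At the saddle point the reacting atoms form a ring of five atoms.

What has to be known about that saddle point? Its geometry, for a start: it comes from B3LYP-D3(BJ)/def2-SVP in gas phase, as do the minima on both sides of it. Every other level here is a single point on those geometries. Two questions stay open. How large is the shift in the barrier at each level, and what is its sign? And what are the barriers themselves?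

Unless the sentence names something else, read every energy as electronic energy at B3LYP-D3(BJ)/def2-SVP in the gas phase and every barrier as measured from the separated molecules. Begin with the geometry's own level: what does its dispersion term do to the barrier? At B3LYP-D3(BJ)/def2-SVP, in electronic energy, the D3(BJ) dispersion term lowers the barrier, counted from the separated molecules, by 6.1 kcal/mol. Next, what happens with another functional on another basis set? Set against B3LYP-D3(BJ)/def2-SVP, M06-2X/6-311+G(d,p)//B3LYP-D3(BJ)/def2-SVP raises the barrier, counted from the separated molecules, by 3.8 kcal/mol; both barriers are in electronic energy in the gas phase. How large is the shift with another functional on the basis set of the geometry? Set against B3LYP-D3(BJ)/def2-SVP, PBE0-D3(BJ)/def2-SVP//B3LYP-D3(BJ)/def2-SVP moves the barrier, counted from the separated molecules, by 0.8 kcal/mol: the two values count as about the same; both barriers are in electronic energy in the gas phase. And with a further functional on a further basis set? Set against B3LYP-D3(BJ)/def2-SVP, ωB97M-V/def2-TZVP//B3LYP-D3(BJ)/def2-SVP raises the barrier, counted from the separated molecules, by 3.6 kcal/mol; both barriers are in electronic energy in the gas phase. The last level keeps the basis set of the geometry once again: what is its shift? Set against B3LYP-D3(BJ)/def2-SVP, ωB97X-D/def2-SVP//B3LYP-D3(BJ)/def2-SVP raises the barrier, counted from the separated molecules, by 3.3 kcal/mol; both barriers are in electronic energy in the gas phase.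

A shift alone leaves the sceptic short of the quantity itself, so the barriers come next, in the same order. Level after level on the same structures (the saddle point and the minima on both sides, from B3LYP-D3(BJ)/def2-SVP), the barrier in electronic energy above the separated molecules in the gas phase reads 15.2 kcal/mol at B3LYP-D3(BJ)/def2-SVP, 21.3 kcal/mol at B3LYP/def2-SVP, 19.0 kcal/mol at M06-2X/6-311+G(d,p), 14.4 kcal/mol at PBE0-D3(BJ)/def2-SVP, 18.8 kcal/mol at ωB97M-V/def2-TZVP and 18.5 kcal/mol at ωB97X-D/def2-SVP.

The barrier leaves open what separates the two sides of the step. What is that energy at each level? For the geometry's own level the step carries a -48.0 kcal/mol reaction energy in electronic energy between the separate, relaxed molecules of the two sides at B3LYP-D3(BJ)/def2-SVP in the gas phase. Beside it stands a -42.0 kcal/mol reaction energy in electronic energy between the separate, relaxed molecules of the two sides at B3LYP/def2-SVP//B3LYP-D3(BJ)/def2-SVP in the gas phase. The next two levels give a -47.6 kcal/mol reaction energy in electronic energy between the separate, relaxed molecules of the two sides at M06-2X/6-311+G(d,p)//B3LYP-D3(BJ)/def2-SVP in the gas phase and a -56.4 kcal/mol reaction energy in electronic energy between the separate, relaxed molecules of the two sides at PBE0-D3(BJ)/def2-SVP//B3LYP-D3(BJ)/def2-SVP in the gas phase. The last two give a -50.4 kcal/mol reaction energy in electronic energy between the separate, relaxed molecules of the two sides at ωB97M-V/def2-TZVP//B3LYP-D3(BJ)/def2-SVP in the gas phase and a -53.8 kcal/mol reaction energy in electronic energy between the separate, relaxed molecules of the two sides at ωB97X-D/def2-SVP//B3LYP-D3(BJ)/def2-SVP in the gas phase.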